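Look first at what the drawing fixes, and at nothing beyond it. In `C/[C:3](c1ccc(Cl)cc1)=[S+:5]\[O-:8]` the carbon C3 carries a methyl group and a chlorophenyl group, and it is doubly bonded to S5, which bears the positive charge. S5 holds O8, which bears the negative charge and has no further neighbour. In `C[C:7]#[C:9]Br` a triple bond joins C7 and C9, with a methyl group on C7 and a bromine on C9.

What has to be known next is how these two molecules can join. The reaction, drawn for one of its orientations, is `C/[C:3](c1ccc(Cl)cc1)=[S+:5]\[O-:8].C[C:7]#[C:9]Br>>C[C@@:3]1(c2ccc(Cl)cc2)[S:5][O:8][C:7](C)=[C:9]1Br`. C3 and O8 are the two ends that reach the triple bond, and the ring closed in this way has five atoms: C3, S5, O8, C7 and C9. Every atom of that ring is already present in the two molecules. The triple bond can lie across those two ends in either sense, and nothing in the drawing says which carbon goes to which end.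

On the bromo-bearing carbon at carbon path, C3-C9 and O8-C7 form, giving `C[C:7]1=[C:9](Br)[C@:3](C)(c2ccc(Cl)cc2)[S:5][O:8]1`. On the bromo-bearing carbon at oxygen path, C3-C7 and O8-C9 form, giving `C[C:7]1=[C:9](Br)[O:8][S:5][C@@:3]1(C)c1ccc(Cl)cc1`. Both paths share the remaining change: C3-S5 drops to a single bond and C7-C9 drops to a double bond. C3 keeps its methyl and chlorophenyl groups in both products, and the bromine stays on its carbon. The neighbour of that carbon is what differs: C3 on one path, O8 on the other.

Which way round would someone put them, given only the structures? The forecaster reasoned that the bromine-bearing C9 would be worse placed on C3 than the methyl-bearing C7, since C3 would become a fully substituted centre. It reasoned that the bare O8 would accept the bromine-bearing carbon easily. The forecaster argued that bromine would make C9 the electron-poor end of the triple bond and C7 the electron-rich end. It thought that O8 would act as the donor end and C3 as the acceptor end, and that O8 should therefore pair with C9 and C3 with C7. The forecaster expected that the bromo-bearing carbon at oxygen path would have the lower barrier. It thought that the gap between the paths would stay within bounds, since the two carbons of the triple bond would lie close together.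

Barriers are counted from the separated molecules; unless something else is named they are given in electronic energy, in the gas phase, at ωB97M-V/def2-TZVP//B3LYP-D3(BJ)/def2-SVP. For the two barriers, the blind forecast that the bromo-bearing carbon at oxygen path would have the lower barrier does not hold: the barrier in electronic energy above the separated molecules at ωB97M-V/def2-TZVP//B3LYP-D3(BJ)/def2-SVP in the gas phase on the bromo-bearing carbon at carbon path, 19.9 kcal/mol, is lower than that on the bromo-bearing carbon at oxygen path, 23.3 kcal/mol. The blind forecast of 2.5 kcal/mol for the gap by which the bromo-bearing carbon at oxygen path would lie below the other, both barriers taken in electronic energy above the separated molecules at ωB97M-V/def2-TZVP//B3LYP-D3(BJ)/def2-SVP in the gas phase, came out 5.9 kcal/mol too large.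

A barrier is one number for each path, and the structure at the top needs questions of its own. Two new bonds must grow at each saddle point, and the drawing gives no measure of how far either has come. By bond order is meant the Wiberg bond order in the IAO basis, by charge the IAO charge, at B3LYP-D3(BJ)/def2-SVP. The transition state is early in both paths. C3-C9 has covered 29% of the way to its product bond order at the transition state of the bromo-bearing carbon at carbon path, and O8-C7 has covered 26% of the way to its product bond order. For the opposite orientation, C3-C7 has covered 29% of the way to its product bond order at the transition state of the bromo-bearing carbon at oxygen path, and O8-C9 has covered 28% of the way to its product bond order.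

What does the comparison of the two paths come to? In the calculation, the bromo-bearing carbon at carbon path is favoured over the bromo-bearing carbon at oxygen path, of the paths computed. Put as a single figure, the barrier in electronic energy above the separated molecules at ωB97M-V/def2-TZVP//B3LYP-D3(BJ)/def2-SVP in the gas phase of the bromo-bearing carbon at oxygen path lies 3.4 kcal/mol above that of the bromo-bearing carbon at carbon path.

Where can a difference between the two saddle points be looked for? Charge is one place to ask, beginning with the two ends of the three-atom unit. The charge on C3 at the transition state of the bromo-bearing carbon at carbon path, -0.10 e, and that at the transition state of the bromo-bearing carbon at oxygen path, -0.11 e, are about the same. The charge on O8 at the transition state of the bromo-bearing carbon at oxygen path, -0.68 e, is more positive than that at the transition state of the bromo-bearing carbon at carbon path, -0.71 e. And the two carbons of the former triple bond? One path shows C9 with a charge of -0.25 e at the transition state of the bromo-bearing carbon at carbon path and C7 with a charge of 0.06 e. The other shows C7 with a charge of -0.09 e at the transition state of the bromo-bearing carbon at oxygen path and C9 with a charge of -0.12 e.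

How do the two products stand against the starting molecules? The reaction energy in electronic energy between the separate, relaxed molecules of the two sides at ωB97M-V/def2-TZVP//B3LYP-D3(BJ)/def2-SVP in the gas phase on the bromo-bearing carbon at carbon path, -54.3 kcal/mol, is lower than that on the bromo-bearing carbon at oxygen path, -50.8 kcal/mol. One check remains: what does the geometry's own level give for the same two barriers? The barrier in electronic energy above the separated molecules at B3LYP-D3(BJ)/def2-SVP in the gas phase on the bromo-bearing carbon at carbon path, 10.5 kcal/mol, is lower than that on the bromo-bearing carbon at oxygen path, 13.9 kcal/mol.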